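The reactant `[H]/N=C1\C[C:1](C)(N)[C:7]1(C)[OH:8]` is a ring of four carbon atoms. One ring carbon carries the exocyclic imine, the next is a methylene group, then comes C1 with a methyl group and an amino group, and the ring closes at C7, which carries a methyl group and the hydroxyl group made of O8 and H8. C7 is bonded both to C1 and to the imine carbon. The product `[H]/N=C(\C[CH:1](C)N)[C:7](C)=[O:8]` is an open chain in which C7 is a ketone carbon next to the imine and C1 bears a hydrogen. Written with labels, the step is `[H]/N=C1\C[C:1](C)(N)[C:7]1(C)[OH:8]>>[H]/N=C(\C[CH:1](C)N)[C:7](C)=[O:8]`. Reading one side against the other gives the changes. C1-C7 breaks, and that opens the ring. O8-H8 breaks. C1-H8 forms. C7-O8 rises to a double bond. The four reacting atoms C1, C7, O8 and H8 make a ring of four atoms at the transition state.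

From the structures alone, the forecaster reasoned that such a tight four-centre hydrogen transfer should be costly. It reasoned further that opening the small ring would give energy back, and that the new carbonyl group next to the imine would take up electron density from the breaking bond. The amino group on C1 was expected to help little. The forecaster concluded that the barrier would lie above those of six-centre hydrogen transfers but would be tempered by the ring opening. On the sequence, the forecaster expected the ring bond to stretch while H8 swings toward C1. It reasoned that oxygen would release its hydrogen readily once C7 takes on carbonyl character, so that O8-H8 would change before C1-H8. The forecaster pictured a central transition state, with H8 expected roughly midway. Since ring opening would precede the hydrogen transfer proper, the forecaster expected a path in two stages.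

Two conventions are needed to follow the path: what follows is electronic energy at B3LYP-D3(BJ)/def2-SVP in the gas phase wherever nothing else is named, with each barrier counted from the minimum at the reactant end of the path, and by bond order is meant the Wiberg bond order in the IAO basis, by charge the IAO charge. The place to look at on the way up is the top of the climb, where H8 stands between O8 and C1 while the ring bond is stretched: at 36% of the stretch of the path in which the bonds change the electronic energy at B3LYP-D3(BJ)/def2-SVP in the gas phase is 73.4 kcal/mol above the minimum at the reactant end of the path, with C1-H8 at 1.60 Å (bond order 0.16), O8-H8 at 1.31 Å (0.28), C1-C7 at 2.06 Å (0.38). The climb comes out as a 73.4 kcal/mol barrier in electronic energy above the minimum at the reactant end of the path at B3LYP-D3(BJ)/def2-SVP in the gas phase. A second functional on the same geometries yields a 77.8 kcal/mol barrier in electronic energy above the minimum at the reactant end of the path at ωB97M-V/def2-TZVP//B3LYP-D3(BJ)/def2-SVP in the gas phase. As to the height, the blind forecast of 42.0 kcal/mol for the barrier in electronic energy above the minimum at the reactant end of the path at B3LYP-D3(BJ)/def2-SVP in the gas phase lies 31.4 kcal/mol under the calculated value. Where does this point lie among the bond changes? The blind forecast that the transition state would be central holds: judged by how far the bond changes have come, the transition state is central. For the two bonds to H8, the forecast that O8-H8 would change before C1-H8 along the path has the numbers leaning in its favour: they put O8-H8 ahead, though not by enough on every measure for a firm call.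

What remains is the product side, where the thing to look at is whether H8 has settled on C1 and how far apart the two former ring neighbours stand. Close to the end of the stretch, at 96% of the stretch of the path in which the bonds change the electronic energy at B3LYP-D3(BJ)/def2-SVP in the gas phase is 20.7 kcal/mol above the minimum at the reactant end of the path, with C1-H8 at 1.08 Å (bond order 0.80), O8-H8 at 1.98 Å (0.00), C1-C7 at 2.40 Å (0.03). Concerning the shape of the whole path, the blind forecast that the path would run in two stages does not hold: the path has a single stage.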